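`O[C@H]1[C@@H]([C@H]([C@H](S[C@@H]2[C@@H](O)[C@H]([S:3][C@@H:5]3[C@@H:8]([OH:2])[C@@H:7]([OH:6])[O:11][C@@H:10]([C@H:4]3[OH:1])[CH2:9]O)O[C@H](CO)[C@H]2O)O[C@@H]1CO)O)O`

A: Start with the groups on the ring: hydroxyl O1 on C4, hydroxymethyl C9 on C10, hydroxyl O6 on C7, hydroxyl O2 on C8, and S3 on C5, the sulfur bridge to the neighbouring sugar ring, which carries another sulfur bridge to a further sugar ring. Here is the whole molecule: `O[C@H]1[C@@H]([C@H]([C@H](S[C@@H]2[C@@H](O)[C@H]([S:3][C@@H:5]3[C@@H:8]([OH:2])[C@@H:7]([OH:6])[O:11][C@@H:10]([C@H:4]3[OH:1])[CH2:9]O)O[C@H](CO)[C@H]2O)O[C@@H]1CO)O)O`

B: And what moves?

A: The ring C4-C10-O11-C7-C8-C5, with O11 as its ring oxygen. No bond forms or breaks: this is a tetrahydropyran ring passing out of its chair.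

B: How does it sit at the start?

A: The chair is the one in which O1 on C4 is equatorial, C9 on C10 is equatorial, O6 on C7 is axial, O2 on C8 is equatorial and S3 on C5 is equatorial. OrbMol v2 (a neural network potential) supplied the energies and coordinates.

B: The forecaster, given only the drawing and the motion, judged the starting chair favourable, with every substituent but O6 equatorial, and reckoned that leaving it cost the stabilisation O6 drew from donation by a lone pair on O11 into the carbon–oxygen antibonding orbital. The forecaster thought the ring had to pass a half-chair-like region on the way to a boat or twist-boat, and took the eclipsing of O2 against O6 and S3, and of S3 against O1, as the main cost, mistakenly in the case of S3, which is trans to both O2 and O1 and cannot eclipse either. The sulfur on C5 carried the rest of the oligosaccharide, the forecaster noted, which seemed likely to slow its rotation and tighten its gauche contacts with O1 and O2, though the long carbon–sulfur bonds appeared to soften them. C9 was expected to turn flagpole-like in some forms, yet a twist form seemed able to keep it reasonably placed. In the gas phase, the forecaster reasoned, a cooperative ring of hydrogen bonds among O6, O2 and O1 stretched during the passage, and the twist-boat won part of it back as hydroxyls approached across the ring; the premise was mistaken, since in the chair O1 is too far from O2 and O6 to form a hydrogen bond with either. On those grounds the forecaster settled on a barrier a little above that of a simple sugar and a boat-like end point lying uphill of the chair.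

A: Now the calculation. From the chair the ring goes over to a boat-like form.

B: And the energies?

A: The zero is the first minimum, in gas-phase electronic energy. The path crosses a 9.8 kcal/mol barrier. One initial conformer underlies the barrier.

B: Where does the path end?

A: The second minimum sits 8.1 kcal/mol above the first, which leaves a return barrier of 1.7 kcal/mol.

B: What does the ring do along the way?

A: At the transition state the total pucker of the ring comes to 0.61 Å; it is 0.56 Å in the chair and 0.76 Å in the boat-like form.

B: What stands behind those energies?

A: The potential was built to copy ωB97M-V in def2-TZVPD.

B: How did the forecast fare?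

A: The guess of 9.5 kcal/mol for the barrier turned out 0.3 kcal/mol too low. The guess for the end minus the start, 5.0 kcal/mol, lay 3.1 kcal/mol too low.

B: What about the other chair?

A: A chair with an axial group need not be the lower of the ring's two chairs. The opposite chair lies beyond this step and was not calculated.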